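The bonds to be made and broken are named by the atom labels of the reaction as drawn: `C[C:1](C)=[CH2:5].N=[C:9]=[CH:2][CH2:7]N>>[H]/N=[C:9](\[CH:2]=[CH:7]/N)[C:1](C)(C)[CH3:5]`. A carbon-carbon bond forms, a carbon-hydrogen bond forms, a carbon-hydrogen bond breaks, a carbon-carbon single bond becomes a double bond and two carbon-carbon double bonds become single bonds: this pattern the step shares with the other members of its class, steps that start from two molecules, all from a public data set, all recomputed alike. The class takes in which changing bonds share an atom and leaves out all else in a structure; in size the members go up to 10 non-hydrogen atoms. One molecule, `[CH2:5]=[C:1](C)C`, is an alkene: C1 carries two methyl groups and is doubly bonded to C5, a methylene end. The other, `N=[C:9]=[CH:2][CH2:7]N`, is a ketenimine with an aminomethyl group on C2: C9 is doubly bonded to C2 and to a nitrogen bearing one hydrogen. C2 bears one hydrogen and a single bond to C7, and C7 carries an amino group, H7 and one further hydrogen. Between the two molecules C1-C9 forms, and H7 is the atom exchanged: C7-H7 breaks and C5-H7 forms. C1-C5 drops to a single bond, C9-C2 drops to a single bond and C2-C7 rises to a double bond. At the saddle point the reacting atoms form a ring of six atoms. The product, `[H]/N=[C:9](\[CH:2]=[CH:7]/N)[C:1](C)(C)[CH3:5]`, is a tert-butyl imine: C1 bears C9 and three methyl groups, one of them made from C5 with the former H7, C9 bears the imine nitrogen and C2, and C7 bears the amino group and one hydrogen. Gas phase, electronic energies, barriers from the separated molecules; the geometries come from B3LYP-D3(BJ)/def2-SVP. This step's barrier is 30.4 kcal/mol at B3LYP-D3(BJ)/def2-SVP and 39.5 kcal/mol at ωB97M-V/def2-TZVP: it moves by +9.1 kcal/mol. In its class, 41 steps computed alike, the same change comes to +8.4 kcal/mol in the median and to between +7.5 kcal/mol and +10.1 kcal/mol in eight of ten: this step lies inside that span. Take the barrier at B3LYP-D3(BJ)/def2-SVP of a next step computed alike and add the median of its class; the barrier at ωB97M-V/def2-TZVP should lie within 1.7 kcal/mol of that: in the class itself that held for eight of ten or more of the steps. With nothing added this step's barriers at B3LYP-D3(BJ)/def2-SVP and at ωB97M-V/def2-TZVP lie 9.1 kcal/mol apart; once the median is added the distance is 0.7 kcal/mol (the sum: 38.8 kcal/mol): within the allowance. This step belongs to the 41 steps counted.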